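Hydrogen atoms and ring methylene groups are all that sit on or next to the reacting atoms of `[CH:8]#[N+:3][NH-:7].C1CC[C:1](=[O:4])C1>>C1CC[C:1]2(C1)[NH:7][N:3]=[CH:8][O:4]2`. C8, the carbon end of the three-atom chain in `[CH:8]#[N+:3][NH-:7]`, carries one hydrogen and is joined to N3 by a triple bond. N3, the middle atom of the chain, carries no hydrogen and bears the formal positive charge. N7, at the other end of the chain, carries one hydrogen and bears the formal negative charge. The chain therefore has no substituent beyond these two hydrogens. In `[O:4]=[C:1]1CCCC1` the double-bonded oxygen O4 carries no further group. The carbonyl carbon C1 belongs to a ring of five carbon atoms and is flanked by two methylene groups. The step drawn here, read from left to right, is a 1,3-dipolar cycloaddition of a nitrile imine to a carbonyl group. Two bonds form between the two molecules, and each joins an end of the chain to an end of the carbonyl group. C8-O4 forms between the carbon end of the chain and the carbonyl oxygen. N7-C1 forms between the nitrogen end of the chain and the carbonyl carbon. As drawn, no bond breaks. C8-N3 drops to a double bond, and O4-C1 drops to a single bond. N3-N7 is drawn as a single bond on both sides of the arrow. The formal charges on N3 and N7 are gone in the product `[CH:8]1=[N:3][NH:7][C:1]2(CCCC2)[O:4]1`, which is drawn with no charge on any atom. The two hydrogens stay where they were: one on C8, now joined to O4 and N3, and one on N7, now joined to N3 and C1. The product holds a new ring made of C1, N7, N3, C8 and O4. C1 belongs to this new ring and to the carbocycle, and it now carries N7, O4 and the two methylene groups, each by a single bond. At the saddle point the reacting atoms form a ring of five atoms: C8, N3, N7, C1 and O4. At B3LYP-D3(BJ)/def2-SVP in the gas phase: electronic energies, counted from the complex of the two partners; a bond's progress is the share made of its change in Wiberg bond order between the path's two ends. The barrier comes to 15.9 kcal/mol, the reaction energy to -38.6 kcal/mol. The saddle point has C8-O4 at 1.98 Å (bond order 0.31) and N7-C1 at 2.24 Å (bond order 0.28). At the saddle point the two forming bonds have come 29% of their way on the mean; its class, 62 steps computed alike, has a median of 26%, with eight of ten from 25% to 29%: this step lies at the upper edge of that span, within a point of its end. Halved at the median of their reaction energies, -43.1 kcal/mol, these steps show a median of 26% at the saddle points of the more downhill half and of 27% in the other half: within a point of each other: in this class the two halves do not part; this step is of the less downhill half. Its class beside two others computed alike, in the order of their median reaction energies; each gives that median and the median of how far the bonds have come at the saddle points: this step's own class, 62 steps: -43.1 kcal/mol, 26%; 62 steps of the kind a gas-phase addition of the O-H bond of a single water or alcohol molecule across a carbonyl oxide: -31.1 kcal/mol, 27%; 163 steps of the kind a loss of dihydrogen from a five-membered ring (a 1,4-elimination across the ring): +9.1 kcal/mol, 47%. In this step's class the bonds have come within 3 points of the class's median in eight of ten or more of the steps: so much to allow for on a next step of the class.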